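On seeing `[N:3]#[C:6][C:1]#CC(N)=O` beside `[C-:6]#[N+:3][C:1]#CC(N)=O`, the forecaster thought of a shift of the cyano group along its own two atoms. The drawn structures allow that reading. C1, an alkyne carbon, is bonded to the cyano carbon C6 in the reactant and to the nitrogen N3 in the product. The C1-C6 bond breaks and the C1-N3 bond forms, and the three reacting atoms make a three-membered ring at the saddle point. The amide group and the other alkyne carbon appear unchanged on both sides of `NC(=O)C#[C:1][C:6]#[N:3]>>NC(=O)C#[C:1][N+:3]#[C-:6]`.

The forecaster pictured a triangle in which C1 would bridge the cyano unit almost evenly. It reasoned that both bonds to C1 should be stretched beyond ordinary single-bond lengths. The forecaster judged the isocyano product to be the less stable isomer, so it expected the step to cost energy. It reasoned that this cost should push the saddle point toward the product side, so that C1-N3 would be the shorter of the two contacts. The forecaster held that an alkyne carbon would grip its substituent with a short, stiff bond. It therefore expected a barrier raised above that of simpler cyano compounds.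

The geometry comes before any energy. The optimised reactant has a C1-C6 distance of 1.38 Å at the reactant end of the path, and the product has a C1-N3 distance of 1.31 Å at the product end of the path. Between them the calculation locates a saddle point with C1-N3 at 1.71 Å and C1-C6 at 1.49 Å at the transition state, characterised by a single imaginary frequency of 460i cm-1. Within that mode, C1-N3 makes up 94% of the stretching of the two forming and breaking bonds in the imaginary mode. As for the course of the path, the path has a single stage.

How much bonding has been exchanged at that point is a separate question, and for it bond orders are Wiberg bond orders in the IAO basis and charges are IAO charges, at B3LYP-D3(BJ)/def2-SVP. The calculation gives C1-N3 with a bond order of 0.47 at the transition state and C1-C6 with a bond order of 0.89, while the cyano unit itself shows C6-N3 with a bond order of 2.28. Expressed as progress, on average the two forming and breaking bonds stand at 32% of their change in bond order.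

For the energies a convention is needed: what follows is electronic energy at ωB97M-V/def2-TZVP on geometries from B3LYP-D3(BJ)/def2-SVP in the gas phase wherever nothing else is named, with each barrier counted from the minimum at the reactant end of the path. The calculation gives a barrier of 61.8 kcal/mol in electronic energy above the minimum at the reactant end of the path at ωB97M-V/def2-TZVP//B3LYP-D3(BJ)/def2-SVP in the gas phase. The two minima are separated by a reaction energy of 23.8 kcal/mol in electronic energy between the minima at the two ends of the path at ωB97M-V/def2-TZVP//B3LYP-D3(BJ)/def2-SVP in the gas phase.

The guesses can now be taken one at a time. On the height of the climb, the blind forecast of 62.0 kcal/mol for the barrier in electronic energy above the minimum at the reactant end of the path at ωB97M-V/def2-TZVP//B3LYP-D3(BJ)/def2-SVP in the gas phase came out 0.2 kcal/mol too high, which counts as a hit. On the contact to nitrogen, the blind forecast of 1.80 Å for C1-N3 at the transition state came out 0.09 Å too long, which counts as a hit. On the contact to the cyano carbon, the forecast of 1.85 Å for C1-C6 came out 0.36 Å too long. On the place of the saddle point along the path, the blind forecast that the transition state would be late does not hold: the transition state is early.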